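What could the forecaster see, and what not? It saw the reactant `C[CH2:4][C@@H:8](O)[CH2:3][OH:6]` and the three products, `C/[CH:4]=[CH:8]\O`, `[O:6]=[CH2:3]` and `[H][H]`, and it was told which bonds change. It saw no length, no bond order and no energy from any calculation.

The drawn structures say this much to anyone. H4-H6 forms. C4-H4 breaks, C8-C3 breaks, and O6-H6 breaks. C4-C8 rises to a double bond, and C3-O6 rises to a double bond. At the transition state the reacting atoms form a ring of six atoms.

How high should the barrier be? The forecaster reasoned that joining a protic hydrogen to a weakly hydridic one would be costly. It reasoned that the bond from C4 to H4 should have little hydride character, and that three bonds would have to stretch at once. The forecaster thought that the hydroxyl group on C8 would help somewhat by stabilising positive charge developing there. It thought that the forming carbonyl group would assist the release of H6 as a proton. The forecaster judged that these aids would leave the cost close to that of comparable losses of dihydrogen through six centres.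

How long should the two bonds to hydrogen be? The forecaster expected H4 to be substantially detached from C4, since it thought that bond the hard one to break. It expected H6 to be transferred less far from oxygen but clearly stretched.

Where should the saddle point lie? The forecaster reasoned that a high barrier and an energy-consuming reaction should give a transition state resembling the products, and it guessed late.

The data set of Grambow, Pattanaik and Green reports no path followed down from this saddle point; it checked that the motion of the imaginary mode fits the bonds that change. The saddle point and the energies at ωB97X-D3/def2-TZVP are the set's: enthalpies in the gas phase, each side as the set optimised it, the molecules of a side together as one complex. Ours, at B3LYP-D3(BJ)/def2-SVP on the set's geometries, are the bond orders (Wiberg, IAO basis), the IAO charges and any energy named at that level.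

What has to be known about C4-H4 is its length in two pictures. The optimised structures have C4-H4 at 1.09 Å in the reactant and C4-H4 at 1.59 Å at the transition state. On this length, the forecast of 1.55 Å for C4-H4 is 0.04 Å shorter than the calculated value and counts as a hit.

The same question goes to the hydroxyl hydrogen. Here the geometries show O6-H6 at 0.96 Å in the reactant and O6-H6 at 1.39 Å at the transition state. The forecast of 1.30 Å for O6-H6 is 0.09 Å shorter than the calculated value and counts as a hit.

What of the other two bonds of the ring? The carbon-carbon bond appears as C8-C3 at 1.52 Å in the reactant and C8-C3 at 2.13 Å at the transition state. The two hydrogens stand as H4-H6 at 0.85 Å and H4-H6 at 0.75 Å in the products' complex.

A length alone does not say how much of a bond remains, and the bond orders answer that. For the two bonds to hydrogen: C4-H4 has made 70% of its change in bond order at the transition state, and O6-H6 has made 66% of its change in bond order. For the other pair: C8-C3 has made 61% of its change in bond order, and H4-H6 has made 58% of its change in bond order. The two bonds that change only in order appear as C4-C8 with a bond order of 1.44 and C3-O6 with a bond order of 1.51. Averaged, the four forming and breaking bonds have made 64% of their change in bond order on average. As to where the saddle point lies, the blind forecast that the transition state would be late holds: the saddle point is late.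

Do the hydrogens carry opposite charges? For the hydrogen on carbon the charges are H4 with a charge of 0.12 e in the reactant and H4 with a charge of -0.05 e at the transition state. For the hydrogen on oxygen they are H6 with a charge of 0.35 e in the reactant and H6 with a charge of 0.13 e at the transition state.

The energies remain. Between the two sides the calculation gives a reaction energy of 42.4 kcal/mol. The way back has a reverse barrier of 46.8 kcal/mol above the products' complex. The forward climb is a barrier above the reactant that comes to 89.2 kcal/mol. Against that figure, the blind forecast of 92.0 kcal/mol for the barrier lies 2.8 kcal/mol over the calculated value.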